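`COC[C:6](=[O:5])[N-:4][N+:1]#[C:3]c1ccccc1`

The bond C3-O5 has to be made and no bond has to be broken in `COC[C:6](=[O:5])[N-:4][N+:1]#[C:3]c1ccccc1>>COC[c:6]1[o:5][c:3](-c2ccccc2)[n:1][n:4]1`. As drawn, from left to right, this step is a ring closure of an N-acyl nitrile imine to a 1,3,4-oxadiazole.

In the reactant, C3 carries the phenyl group and is drawn with a triple bond to N1. N1 bears a formal positive charge, N4 bears a formal negative charge, and O5 is double-bonded to C6. The product has a five-membered ring and no formal charges, with the phenyl group on one ring carbon and the methoxymethyl group on the other. O5 is bonded to both C3 and C6 there.

How high is the saddle point between these two structures, and what does the answer depend on? The convention comes before any number: energies are given in electronic energy at ωB97M-V/def2-TZVP//B3LYP-D3(BJ)/def2-SVP in the gas phase, unless something else is named, and a barrier is counted from the reactant at its lowest located minimum. Forming C3-O5 costs a 5.1 kcal/mol barrier in electronic energy above the reactant at its lowest located minimum at ωB97M-V/def2-TZVP//B3LYP-D3(BJ)/def2-SVP in the gas phase.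

What happens to that figure once the zero-point term enters? The calculation places the step at a 4.7 kcal/mol barrier in electronic energy with zero-point energy above the reactant at its lowest located minimum at ωB97M-V/def2-TZVP//B3LYP-D3(BJ)/def2-SVP in the gas phase.

And in enthalpy? The same saddle point stands at a 4.1 kcal/mol barrier in enthalpy above the reactant at its lowest located minimum at ωB97M-V/def2-TZVP//B3LYP-D3(BJ)/def2-SVP in the gas phase. Going from electronic energy to enthalpy at B3LYP-D3(BJ)/def2-SVP in the gas phase moves the barrier, counted from the reactant at its lowest located minimum, by 1.0 kcal/mol, which counts as about the same.

Where does free energy put it? The step carries a 5.6 kcal/mol barrier in free energy (harmonic, 1 atm) above the reactant at its lowest located minimum at ωB97M-V/def2-TZVP//B3LYP-D3(BJ)/def2-SVP in the gas phase. Going from electronic energy to free energy (harmonic, 1 atm) at B3LYP-D3(BJ)/def2-SVP in the gas phase moves the barrier, counted from the reactant at its lowest located minimum, by 0.5 kcal/mol, which counts as about the same.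

Does the treatment of the low modes alter this? With that treatment, the step carries a 5.4 kcal/mol barrier in free energy (low modes after Grimme, 1 atm) above the reactant at its lowest located minimum at ωB97M-V/def2-TZVP//B3LYP-D3(BJ)/def2-SVP in the gas phase.

One choice remains, the standard state. The standard state of a free energy fixes the concentration or pressure at which each species is counted, and for a dissolved species that reference is a chosen concentration. On that footing the step carries a 5.6 kcal/mol barrier in free energy (harmonic, 1 M) above the reactant at its lowest located minimum at ωB97M-V/def2-TZVP//B3LYP-D3(BJ)/def2-SVP in the gas phase. With the low modes treated as before, it carries a 5.4 kcal/mol barrier in free energy (low modes after Grimme, 1 M) above the reactant at its lowest located minimum at ωB97M-V/def2-TZVP//B3LYP-D3(BJ)/def2-SVP in the gas phase.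

Where does the step lead? The step has a reaction energy of -31.6 kcal/mol in electronic energy between the minima at the two ends of the path at B3LYP-D3(BJ)/def2-SVP in the gas phase. It also has a reaction energy of -41.0 kcal/mol in electronic energy between the minima at the two ends of the path at ωB97M-V/def2-TZVP//B3LYP-D3(BJ)/def2-SVP in the gas phase.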